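Start at the reactant end of the path, where every bond stands as drawn, with the whole step written out as `CC[C:8]#[N+:3][N-:1]C.C[C:4](CO)=[CH2:6]>>CC[C:8]1=[N:3][N:1](C)[CH2:6][C@@:4]1(C)CO`. As drawn, from left to right, this step is a 1,3-dipolar cycloaddition of a nitrile imine to an alkene.

Take the left-hand molecule atom by atom. C8 carries an ethyl group and a triple bond to N3. N3 bears the formal plus charge and sits between C8 and N1. N1 bears the formal minus charge and a methyl group. In the right-hand molecule, C4 and C6 share the double bond. C4 also carries a methyl group and a hydroxymethyl group, and C6 is a plain methylene end.

Now compare the two sides of the drawing. Two bonds form, C8-C4 and N1-C6, and they tie the two molecules into one ring of five atoms: C8, N3, N1, C6 and C4. N3 gains no new neighbour. On the product side C8-N3 is a double bond where the left-hand molecule has a triple bond, and C4-C6 drops to a single bond. The formal charges are gone from the drawing. C4 ends up with four carbon neighbours: C8, C6, its methyl carbon and the hydroxymethyl carbon. The ethyl group on C8, the methyl group on N1 and the hydroxymethyl group on C4 stay as they were drawn.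

Three things stay open: where the transition state lies, how high it stands, and how far the new bonds have come there. Two conventions apply to the numbers. Unless the sentence names something else, read every energy as electronic energy at B3LYP-D3(BJ)/def2-SVP in the gas phase and every barrier as measured from the complex of the two partners. Bond orders are Wiberg bond orders in the IAO basis and charges are IAO charges.

Where does the transition state lie? The transition state comes at 36% of the stretch of the path in which the bonds change. The atoms to watch are C8 and C4, and N1 and C6: once 36% of the stretch of the path in which the bonds change lies behind, the electronic energy at B3LYP-D3(BJ)/def2-SVP in the gas phase has come to 8.0 kcal/mol above the complex of the two partners; C8-C4 measures 2.34 Å (bond order 0.24), N1-C6 measures 2.39 Å (0.23).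

How high is the barrier? The calculation gives a barrier of 8.0 kcal/mol above the complex of the two partners, in electronic energy at B3LYP-D3(BJ)/def2-SVP in the gas phase. Beside it stands a barrier of 10.4 kcal/mol above the complex of the two partners, in electronic energy at ωB97M-V/def2-TZVP//B3LYP-D3(BJ)/def2-SVP in the gas phase.

Is this transition state early or late? Early or late is judged here by the bond orders: on average the two forming bonds have come 24% of their way at the transition state (early under 40%, late over 60%), which makes it early; the place on the way, in per cent of the stretch, is a second measure. The path runs in one stage.

Back to C8-C4 and N1-C6 once more: once 96% of the stretch of the path in which the bonds change lies behind, the electronic energy at B3LYP-D3(BJ)/def2-SVP in the gas phase has come to 39.7 kcal/mol below the complex of the two partners; C8-C4 measures 1.66 Å (bond order 0.91), N1-C6 measures 1.64 Å (0.91).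

The point at 96% of that stretch is not the path's end: its energy stands 20.4 kcal/mol above the minimum at the product end of the path. The calculation assigns the step a -60.1 kcal/mol reaction energy between the minima at the two ends of the path, in electronic energy at B3LYP-D3(BJ)/def2-SVP in the gas phase.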